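In `C/[C:1](=[N:3]\C1CC1)[N-:4][N+:6]#[C:9]c1ccc([N+](=O)[O-])cc1>>C[c:1]1[n:3](C2CC2)[c:9](-c2ccc([N+](=O)[O-])cc2)[n:6][n:4]1`, a cyclopropyl group sits on N3, a methyl group on C1 next to it, and a para-nitrophenyl group on C9. As drawn, from left to right, this step is a ring closure of an N-imidoyl nitrile imine to a 4H-1,2,4-triazole. The reactant is an open chain of five atoms in the order N3, C1, N4, N6, C9, with the cyclopropyl group and the aryl ring at its two ends. N3 is double-bonded to C1 and carries no formal charge. C1 is single-bonded to N4. N4 bears a formal negative charge and N6 a formal positive charge, and a single bond joins them. N6 is triple-bonded to C9, and the aryl ring is the other neighbour of C9. The one bond drawn as forming, C9-N3, joins the two ends of the chain. In the same step C1-N3 drops to a single bond, N4-C1 rises to a double bond, and the triple bond C9-N6 becomes a double bond. The product has a new five-membered ring of three nitrogen atoms and two carbon atoms. In it, N3 bears the cyclopropyl group and two ring bonds, C9 bears the para-nitrophenyl group and two ring bonds, and the formal charges on N4 and N6 are gone. In this class one molecule passes through the saddle point; level, geometries and harmonic frequencies: B3LYP-D3(BJ)/def2-SVP, gas phase; both barriers count from the reactant at its lowest located minimum. At absolute zero the vibrations still hold energy, the zero-point energy; its change up to the saddle point corrects the electronic barrier. This step's correction, -0.3 kcal/mol, is the barrier with zero-point energy, 4.6 kcal/mol, less the electronic barrier, 4.9 kcal/mol. With 65 of the class's steps counted the median correction is -0.5 kcal/mol; four in five range from -0.6 kcal/mol to -0.4 kcal/mol; the step told here lies over that range. The rule to carry over: electronic barrier less 0.5 kcal/mol gives the barrier with zero-point energy, within 0.1 kcal/mol for at least four in five counted steps. Here: 4.9 kcal/mol less 0.5 kcal/mol leaves 4.4 kcal/mol, against 4.6 kcal/mol computed: 0.2 kcal/mol apart, outside the margin.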